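Let us put both on the board and look before we count anything: `C[NH:11][O:2][CH:9](O)[CH2:8]O>>C/[N:11]=[O+:2]\[CH-:9]O.O[CH3:8]` and, next to it, `O[N:7]1[CH:12]=N[NH:5][NH:3]1>>[H]/[N:3]=[N:7]\O.N1=[CH:12][NH:5]1`. When we carry two barriers from electronic energy all the way through to free energy, do they keep their order, and do they keep their distance from each other?

We start with the first reaction and its reactant, `C[NH:11][O:2][CH:9](O)[CH2:8]O`. It is an open chain. N11 carries a methyl group, the hydrogen H11 and the oxygen O2. O2 links on to C9, and C9 bears a hydroxyl group of its own and the carbon C8. C8 is a methylene carbon with a second hydroxyl group on it, a hydroxymethyl arm at the end of the chain. Now we read across the arrow. C9-C8 breaks, and the hydroxymethyl arm is cut loose from the chain. N11-H11 breaks, and the hydrogen leaves nitrogen. C8-H11 forms, and the departing carbon takes up exactly that hydrogen. What comes off is `O[CH3:8]`, methanol, with C8 now a methyl carbon. What stays is `C/[N:11]=[O+:2]\[CH-:9]O`: the methyl group is still on N11, N11 is drawn with a double bond to O2, O2 has a formal positive charge, and C9 has a formal negative charge and keeps its hydroxyl group and its hydrogen. H11 goes from N11 to C8, the two ends of the run N11, O2, C9, C8.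

Over to the second reaction and `O[N:7]1[CH:12]=N[NH:5][NH:3]1`. This is a ring of five atoms, four nitrogens and one carbon. N7 bears a hydroxyl group and is bonded to C12 on one side and to N3 on the other. C12 has one hydrogen and a double bond to the unlabelled nitrogen; that nitrogen is bonded to N5, and N5 to N3. N5 and N3 each carry one hydrogen. Across the arrow, N7-C12 breaks and N3-N5 breaks, and the ring is cut on two sides into a two-atom part and a three-atom part. N5-C12 forms, and the three-atom part, C12, the unlabelled nitrogen and N5, ties itself up again. N7-N3 rises to a double bond. The two-atom part leaves as `[H]/[N:3]=[N:7]\O`, a short chain with the hydrogen on N3 and the hydroxyl group on N7. The other part is `N1=[CH:12][NH:5]1`, a ring of three atoms that keeps the carbon-nitrogen double bond of the reactant. In the calculation the reacting atoms N5, C12, N7 and N3 form a ring of four atoms at the saddle point.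

Where are the two alike, read off the board? In each, two bonds break and one forms. In each, one fragment ends with a double bond drawn where the reactant had a single one. Where do they part? The first reaction starts from a chain and makes no ring; the second reaction starts from a ring and leaves a ring in one of its products. The first reaction cuts a carbon-carbon bond; the second reaction cuts a nitrogen-carbon and a nitrogen-nitrogen bond. One product of the first reaction is drawn with formal charges; both products of the second reaction are drawn without any. The atoms differ, the groups differ, the shapes differ.

For the bookkeeping we are after, in the first reaction a hydrogen is among the atoms whose bonds form or break, in the second reaction none is; both start from one molecule and end as more than one.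

Now we need energies, and a convention for them. Each barrier is counted from the minimum at the reactant end of the path; all stand at ωB97M-V/def2-TZVP on geometries from B3LYP-D3(BJ)/def2-SVP in the gas phase. Zero-point and thermal terms come from the frequencies at B3LYP-D3(BJ)/def2-SVP, at 298.15 K. From electronic energy to free energy, the first reaction's barrier in kcal/mol reads 79.8, 74.3 (zero-point energy added), 74.3 (enthalpy), 74.2 (free energy, harmonic, 1 atm), 74.1 (free energy, low modes after Grimme, 1 M). For the second reaction, in kcal/mol: 79.0 in electronic energy, 76.2 with zero-point energy, 76.2 as an enthalpy, 76.2 as a free energy (harmonic, 1 atm), 76.2 as a free energy (low modes after Grimme, 1 M).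

What does zero-point energy do to each of them? In the computed numbers, zero-point energy shifts the first reaction's barrier by -5.5 kcal/mol and the second reaction's by -2.8 kcal/mol; 2.7 kcal/mol lies between the two steps, and the lower one is the first reaction's. And the step that comes after the enthalpy? Here going from enthalpy to free energy (harmonic, 1 atm) moves the first reaction's barrier by -0.1 kcal/mol and the second's by 0.0 kcal/mol: about the same step in both. How do the two zero-point steps stand among other computed reactions of their own kinds? The first reaction's zero-point step, -5.5 kcal/mol, lies between the first and the last tenth of the 2,900 computed reactions from one molecule with a hydrogen among the atoms whose bonds form or break: median -3.7 kcal/mol, first and last tenth -5.5 kcal/mol and -2.6 kcal/mol. -2.8 kcal/mol is the second reaction's zero-point step; the 4,051 computed reactions from one molecule with no hydrogen among the atoms whose bonds form or break have a median of -1.8 kcal/mol, with the first tenth at -3.3 kcal/mol and the last at -0.8 kcal/mol: it lies between the two tenths. One change of convention is still hidden in the final entry of each walk, the standard state. From 1 atm to 1 M neither free-energy barrier moves: in each reaction one species becomes one saddle point. Back to the question we opened with: in electronic energy the two barriers lie within 1.0 kcal/mol of each other; in free energy (low modes after Grimme, 1 M) the second reaction's is the higher by 2.1 kcal/mol. Finally, as in 82 of 100 pairs of this kind, the reaction with a hydrogen among the atoms whose bonds form or break has the lower zero-point step.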